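I start at the reactant end, with every bond still as drawn. I write the reaction down: `CC/[CH:7]=[N+:2](/C)[O-:4].CC(=O)O[CH:8]=[CH2:3]>>CC[C@H:7]1[N:2](C)[O:4][C@@H:8](OC(C)=O)[CH2:3]1`.

The step drawn here, read from left to right, is a 1,3-dipolar cycloaddition of a nitrone to an alkene.

I read the left side atom by atom. In the nitrone, C7 carries an ethyl group and a hydrogen, and it is double-bonded to N2. N2 carries a methyl group and the positive charge. O4 sits on N2 and carries the negative charge. In the alkene, C8 carries the acetoxy group and a hydrogen, and it is double-bonded to C3. C3 is a methylene end.

Now the right side. The product holds a five-membered ring. Going round it, I pass C7, N2, O4, C8 and C3. N2 and O4 stay bonded to each other, and neither carries a formal charge now. C7 holds its ethyl group and C8 holds its acetoxy group. C3 is a ring methylene between C7 and C8. C7 and C8 are both stereocentres as drawn.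

That settles the bookkeeping. Two bonds form: C7-C3 and O4-C8. C7-N2 drops to a single bond. C3-C8 drops to a single bond. The path I follow runs through the exo transition state.

I fix my terms for the path. On energies, unless something else is named, an energy here is an electronic energy at B3LYP-D3(BJ)/def2-SVP in the gas phase and a barrier is counted from the complex of the two partners. On the bonds, the charges are IAO charges and the bond orders are of Wiberg's kind, in the IAO basis.

Where does the transition state lie? The transition state lies at 46% of the stretch of the path in which the bonds change.

I look at the two new bonds there, C7-C3 and O4-C8: once 46% of the stretch of the path in which the bonds change lies behind, the electronic energy at B3LYP-D3(BJ)/def2-SVP in the gas phase has come to 18.0 kcal/mol above the complex of the two partners; C7-C3 measures 2.15 Å (bond order 0.40), O4-C8 measures 2.16 Å (0.31).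

How far have the bond changes come at this saddle point? Judged by how far the bond changes have come at the transition state, 36% on average (under 40% early, over 60% late), the transition state is early; the per cent of the stretch says where it lies on the way, which is another measure.

How high is the barrier? The calculation gives a barrier that comes to 18.0 kcal/mol in electronic energy above the complex of the two partners at B3LYP-D3(BJ)/def2-SVP in the gas phase. Beside it I set a barrier that comes to 20.7 kcal/mol in electronic energy above the complex of the two partners at ωB97M-V/def2-TZVP//B3LYP-D3(BJ)/def2-SVP in the gas phase.

Now the shape of the whole profile. The path has a single stage.

I turn to C7-C3 and O4-C8 again: once 98% of the stretch of the path in which the bonds change lies behind, the electronic energy at B3LYP-D3(BJ)/def2-SVP in the gas phase has come to 16.9 kcal/mol below the complex of the two partners; C7-C3 measures 1.57 Å (bond order 0.96), O4-C8 measures 1.51 Å (0.89).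

The point at 98% of that stretch is not the path's end: its energy stands 5.7 kcal/mol above the minimum at the product end of the path.

In the calculation, the step has a -22.6 kcal/mol reaction energy in electronic energy between the minima at the two ends of the path at B3LYP-D3(BJ)/def2-SVP in the gas phase.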